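I start with the drawing: `c1(-c2c[n:1]c3c(n2)nc(N)nc3N)ccc(c(c1)O)O.[CH3:8][Br:7]>>c12c(nc(N)nc1N)nc(-c1ccc(O)c(c1)O)c[n+:1]2[CH3:8].[Br-:7]`. N1 is a ring nitrogen with two ring neighbours. One is a carbon bearing a single hydrogen, and the next carbon along carries a benzene ring with two hydroxyl groups. The other neighbour of N1 is a fusion carbon, and beside that sits a ring carbon with an amino group. N1 carries no hydrogen and no formal charge. C8 holds three hydrogens and Br7, nothing else. In the product, N1 has a positive formal charge and bears the methyl group, and Br7 stands alone with a negative formal charge.

As drawn, the step is an SN2 attack on an alkyl halide by the ring nitrogen of a pyridine-type ring.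

Two bonds change. N1-C8 forms. C8-Br7 breaks. I take them one question at a time. How long are these two bonds at the saddle point? I begin with C8-Br7 at 1.94 Å at the start of the path. Then I have 1.92 Å for N1-C8 and 2.46 Å for C8-Br7 at the saddle point. I set beside these N1-C8 measuring 1.48 Å at the product end of the path.

Lengths alone are not enough for me. I need one convention here: Wiberg bond orders and charges were computed with GFN2-xTB. I write down an N1-C8 bond order of 0.40 in the transition state beside a C8-Br7 bond order of 0.53.

Which partner gives electrons? I check that next. The substrate has given up charge at the transition state, and the bromomethane has taken up charge at the transition state.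

One question is left. What is the barrier?

The neural network potential OrbMol v2 gave both energies and geometries.

Values are gas-phase electronic energy, counted from the isolated molecules, save where noted.

This step has a 34.7 kcal/mol barrier. The path began from a single starting conformer. The potential approximates ωB97M-V with def2-TZVPD.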